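`CC[N:5]=[N+:9]=[N-:2].COC(=O)C[C:8]#[C:7]C`

Which bonds does this step make between its two molecules, and what margin does its calculation leave for a further step of the same class?

An ethyl group sits on N5, one end nitrogen of the azide `CC[N:5]=[N+:9]=[N-:2]`; N9, in the middle, carries a positive formal charge, and N2, at the other end, carries a negative one and bears no group. The alkyne `COC(=O)C[C:8]#[C:7]C` has a methyl group on C7 and, on C8, a methylene that leads on to a methyl ester. Each alkyne carbon thus carries one carbon group and no hydrogen. The product is `CC[n:5]1[n:9][n:2][c:8](CC(=O)OC)[c:7]1C`. As drawn, from left to right, this step is a 1,3-dipolar cycloaddition of an azide to an alkyne.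

Two bonds are new on the product side: N5-C7 and N2-C8. The ethyl-bearing nitrogen is joined to the methyl-bearing carbon, and the bare end nitrogen to the carbon with the ester arm. The ring of the product is a triazole of five atoms: three nitrogens and two carbons. What is gone is the drawn multiple bonding: the triple bond C7-C8 of the alkyne and the double bonds N5-N9 and N9-N2 of the azide now stand as ring bonds. The formal charges on N9 and N2 are gone as well, and the product is drawn neutral at every atom.

Reaction energies are differences between the separate, relaxed molecules of the two sides; the comparison is of electronic energies in the gas phase; both levels are run on one set of geometries, from B3LYP-D3(BJ)/def2-SVP. From M06-2X/def2-TZVP to ωB97M-V/def2-TZVP this step's reaction energy goes from -73.0 kcal/mol to -77.1 kcal/mol; that is a shift of -4.1 kcal/mol. For this class (427 counted steps), the median shift is -3.5 kcal/mol and eight of ten fall between -4.5 kcal/mol and -3.1 kcal/mol; this step is among those counted and lies inside that span. For a further step in this class, its reaction energy at M06-2X/def2-TZVP less 3.5 kcal/mol stands for the one at ωB97M-V/def2-TZVP, allowing 1.0 kcal/mol, that span's farthest reach from its median; such a margin covers the move from one level to the other and says nothing of the error left at the second. Worked on this step, -73.0 kcal/mol less 3.5 kcal/mol makes -76.5 kcal/mol; the calculation at ωB97M-V/def2-TZVP has -77.1 kcal/mol, 0.6 kcal/mol away, inside the margin.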